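What can be read off the drawing alone? In the reactant `[CH2:3]=[CH:1][CH2:4][O:9][C:2](=[CH2:6])c1ccc(C(=O)OC)cc1`, C2 carries O9, a double bond to the methylene carbon C6, and an aryl ring with the ester group at its para position. O9 is joined to C4, a methylene group, and C4 is bonded to C1, which is double-bonded to the terminal methylene C3. The product `[CH2:4]=[CH:1][CH2:3][CH2:6][C:2](=[O:9])c1ccc(C(=O)OC)cc1` is a ketone: C2 bears the same aryl ring and a double bond to O9, C6 is now bonded to C3, and the chain ends in a double bond between C1 and C4.

What must happen to get from one to the other? C6-C3 forms and O9-C4 breaks. C2-O9 rises to a double bond, and so does C4-C1. C6-C2 drops to a single bond, and so does C1-C3. At the transition state the reacting atoms form a ring of six atoms, in the boat shape.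

What should one anticipate from these structures alone? The forecaster reasoned that the aryl ring on C2 would support partial positive character on that carbon. It concluded that O9-C4 would change earlier along the path than C6-C3. With bond breaking partly advanced and bond forming partly begun, the transition state should sit midway between reactant and product. The whole change should run in a single stage through one transition state, with no intermediate on the way. For the height, the forecaster reasoned from a simple allyl vinyl ether in the chair form. Aryl substitution at C2 should lower that barrier because the forming ketone would be conjugated with the ring. The boat shape should add energy back through eclipsing and poorer orbital alignment. The forecaster judged that these two effects would leave one definite figure for the barrier.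

Those are expectations only; what does the calculation have to set against them? Two conventions need fixing. Unless something else is named, an energy here is an electronic energy at B3LYP-D3(BJ)/def2-SVP in the gas phase, and a barrier is counted from the minimum at the reactant end of the path. The bond orders are of Wiberg's kind, in the IAO basis.

The two bonds to watch are C6-C3, the new one, and O9-C4, the one that is lost. What is there to look at near the start of the stretch in which they change? 4% into the stretch of the path in which the bonds change, the electronic energy at B3LYP-D3(BJ)/def2-SVP in the gas phase stands at 14.5 kcal/mol above the minimum at the reactant end of the path; C6-C3 is 2.72 Å long (bond order 0.04), O9-C4 is 1.50 Å long (0.86).

How high is the saddle point? The calculation gives a barrier of 27.7 kcal/mol in electronic energy above the minimum at the reactant end of the path at B3LYP-D3(BJ)/def2-SVP in the gas phase. Beside it stands a barrier of 33.2 kcal/mol in electronic energy above the minimum at the reactant end of the path at ωB97M-V/def2-TZVP//B3LYP-D3(BJ)/def2-SVP in the gas phase. On the height, the blind forecast of 31.0 kcal/mol for the barrier in electronic energy above the minimum at the reactant end of the path at B3LYP-D3(BJ)/def2-SVP in the gas phase came out 3.3 kcal/mol too high.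

Where on the stretch does the saddle point stand? The transition state lies at 41% of the stretch of the path in which the bonds change. The blind forecast that the transition state would be central holds: judged by how far the bond changes have come, the transition state is central.

What of the two bonds at that point? At the transition state, O9-C4 is further along than C6-C3. Each bond also has its own mark on the stretch: O9-C4 is half changed at 38% of the stretch of the path in which the bonds change, and C6-C3 is half changed at 55% of that stretch. As for the sequence, the blind forecast that O9-C4 would change before C6-C3 along the path has the numbers leaning in its favour: they put O9-C4 ahead, though not by enough on every measure for a firm call.

How many stages does the path have? The forecast that the path would run in one stage holds: the path has a single stage.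

What remains to be checked is the far end of the stretch, where the ketone stands. 97% into the stretch of the path in which the bonds change, the electronic energy at B3LYP-D3(BJ)/def2-SVP in the gas phase stands at 1.6 kcal/mol below the minimum at the reactant end of the path; C6-C3 is 1.68 Å long (bond order 0.91), O9-C4 is 2.42 Å long (0.03).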